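`Br[C:8]#[N+:6][O-:9].c1coc([C:7]#[N:5])n1`

Bromine sits on C8 in the nitrile oxide `Br[C:8]#[N+:6][O-:9]`; C8 is triply bonded to N6, which carries the positive formal charge and holds O9, the atom with the negative formal charge. In the nitrile `c1coc([C:7]#[N:5])n1`, C7 is triply bonded to N5, and C7 stands directly on a ring carbon that lies between the ring oxygen and the ring nitrogen. The ring is five-membered, with one oxygen, one nitrogen and three carbons. None of the reacting atoms carries hydrogen.

The product as drawn is `Br[c:8]1[n:6][o:9][c:7](-c2ncco2)[n:5]1`. Two bonds form, C8-N5 and O9-C7. In the product, C8 is joined to bromine, N6 and N5; N6 to C8 and O9; O9 to N6 and C7; C7 to O9, N5 and the carbon of the other ring, so C8, N6, O9, C7 and N5 close one new ring. C8-N6 and N5-C7, each drawn triple in its reactant, both stand in that new ring. No bond of the ring on C7 changes in the drawing.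

The step drawn here, read from left to right, is a 1,3-dipolar cycloaddition of a nitrile oxide to a nitrile.

Unless something else is named, an energy here is an electronic energy at B3LYP-D3(BJ)/def2-SVP in the gas phase, and a barrier is counted from the complex of the two partners. The bond orders are of Wiberg's kind, in the IAO basis. The atoms to look at are C8 with N5, and O9 with C7, the two pairs that meet across the gap between the molecules. How far apart do these pairs stand near the start of the stretch in which the bonds change, and what is the energy there? At 2% of the stretch of the path in which the bonds change the electronic energy at B3LYP-D3(BJ)/def2-SVP in the gas phase is 10.4 kcal/mol above the complex of the two partners, with C8-N5 at 2.39 Å (bond order 0.07), O9-C7 at 2.51 Å (0.06).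

Where does the transition state lie? The transition state lies at 30% of the stretch of the path in which the bonds change. How high does it stand? In the calculation the transition state has a barrier of 15.7 kcal/mol in electronic energy above the complex of the two partners at B3LYP-D3(BJ)/def2-SVP in the gas phase. Beside it stands a barrier of 17.4 kcal/mol in electronic energy above the complex of the two partners at ωB97M-V/def2-TZVP//B3LYP-D3(BJ)/def2-SVP in the gas phase. How far have the bond changes come at that point? Judged by how far the bond changes have come at the transition state, 21% on average (under 40% early, over 60% late), the transition state is early; the per cent of the stretch says where it lies on the way, which is another measure. The path has a single stage.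

The atoms to look at next are again C8 and N5, and O9 and C7. What do these two new bonds look like past the transition state? At 75% of the stretch of the path in which the bonds change the electronic energy at B3LYP-D3(BJ)/def2-SVP in the gas phase is 16.0 kcal/mol below the complex of the two partners, with C8-N5 at 1.50 Å (bond order 1.04), O9-C7 at 1.79 Å (0.71). The point at 75% of that stretch is not the path's end: its energy stands 38.6 kcal/mol above the minimum at the product end of the path. The calculation gives a -54.6 kcal/mol reaction energy in electronic energy between the minima at the two ends of the path at B3LYP-D3(BJ)/def2-SVP in the gas phase.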